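What sits on the reacting atoms? The drawing answers that much: `CC(=O)/[CH:2]=[N+:1](/C)[O-:7].C1CC([CH:3]=[CH2:8])C1>>CC(=O)[C@H:2]1[N:1](C)[O:7][C@@H:3](C2CCC2)[CH2:8]1`. C2 carries an acetyl group and a hydrogen and stands double-bonded to N1. N1 carries a methyl group and O7, with the formal positive charge on N1 and the formal negative charge on O7. On the other partner, C3 carries a cyclobutyl group, and C8 is a bare methylene end joined to C3 by a double bond. As drawn, from left to right, this step is a 1,3-dipolar cycloaddition of a nitrone to an alkene. C2-C8 and O7-C3 are the new bonds, so the product holds a five-membered ring. C2-N1 and C8-C3 each drop to a single bond. The transition state at issue is exo, with the acetyl carbonyl group s-trans to the C2-N1 double bond.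

What should one expect before any energy is in hand? The forecaster expected the acetyl group on C2 to lower the dipole's frontier orbitals and to make it more electrophilic. Against a plain alkene that pairing should ease the climb. The forecaster reasoned that trading two pi bonds for two new single bonds and removing the nitrone's charge separation should release energy. It expected the new ring and the lost conjugation at the former nitrone carbon to temper that release.

A barrier means nothing until its terms are fixed, so those come next. Here the level is ωB97M-V/def2-TZVP//B3LYP-D3(BJ)/def2-SVP in the gas phase, energies are told in electronic energy and a barrier is measured from the separated molecules, save where something else is named. The calculation gives a barrier of 11.1 kcal/mol in electronic energy above the separated molecules at ωB97M-V/def2-TZVP//B3LYP-D3(BJ)/def2-SVP in the gas phase. The blind forecast of 13.0 kcal/mol for the barrier in electronic energy above the separated molecules at ωB97M-V/def2-TZVP//B3LYP-D3(BJ)/def2-SVP in the gas phase proved 1.9 kcal/mol too high, which counts as a hit.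

Where else can the count begin? The minimum at the reactant end of the path, the complex of the two partners, is a starting point of its own. From that complex the climb comes to a barrier of 16.2 kcal/mol in electronic energy above the complex of the two partners at ωB97M-V/def2-TZVP//B3LYP-D3(BJ)/def2-SVP in the gas phase.

How far apart do the two zeros lie on the level that built the geometries? Counted from the complex of the two partners the barrier in electronic energy at B3LYP-D3(BJ)/def2-SVP in the gas phase is 6.6 kcal/mol higher than counted from the separated molecules. One caution: in a basis of this size each partner borrows the other's basis functions once the two are close, which lowers the complex and the transition state by a few kcal/mol against the separated molecules (basis-set superposition).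

What happens when the geometries stay and only the level changes? On the geometries optimised at B3LYP-D3(BJ)/def2-SVP, the saddle point's and those of the minima on both sides, the barrier in electronic energy above the separated molecules in the gas phase comes to 7.1 kcal/mol at B3LYP-D3(BJ)/def2-SVP, 9.9 kcal/mol at PBE0-D3(BJ)/def2-TZVP, 11.2 kcal/mol at ωB97X-D/6-311+G(d,p) and 11.1 kcal/mol at ωB97M-V/def2-TZVP. And what is each shift against the geometries' own level? Set against B3LYP-D3(BJ)/def2-SVP, PBE0-D3(BJ)/def2-TZVP//B3LYP-D3(BJ)/def2-SVP raises the barrier, counted from the separated molecules, by 2.8 kcal/mol; both barriers are in electronic energy in the gas phase. Set against B3LYP-D3(BJ)/def2-SVP, ωB97X-D/6-311+G(d,p)//B3LYP-D3(BJ)/def2-SVP raises the barrier, counted from the separated molecules, by 4.1 kcal/mol; both barriers are in electronic energy in the gas phase.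

Where does the step lead? The two sides differ by a reaction energy of -36.0 kcal/mol in electronic energy between the separate, relaxed molecules of the two sides at ωB97M-V/def2-TZVP//B3LYP-D3(BJ)/def2-SVP in the gas phase. The blind forecast of -30.0 kcal/mol for the reaction energy in electronic energy between the separate, relaxed molecules of the two sides at ωB97M-V/def2-TZVP//B3LYP-D3(BJ)/def2-SVP in the gas phase proved 6.0 kcal/mol too high. The path itself has a reaction energy of -31.1 kcal/mol in electronic energy between the minima at the two ends of the path at ωB97M-V/def2-TZVP//B3LYP-D3(BJ)/def2-SVP in the gas phase. It also has a reaction energy of -23.7 kcal/mol in electronic energy between the minima at the two ends of the path at B3LYP-D3(BJ)/def2-SVP in the gas phase.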